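Which bonds have to be made and broken to take the ring on the left to the open chain on the right in `C[C@H:9]1[CH:8]=[C:6](c2c(F)c(F)c(F)c(F)c2F)[O:4]1>>C/[CH:9]=[CH:8]/[C:6](c1c(F)c(F)c(F)c(F)c1F)=[O:4]`, and how high is the barrier for that?

One bond has to be broken, O4-C9, and no bond has to be made between atoms that were apart: O4-C6 rises to a double bond, C8-C9 rises to a double bond, and C6-C8 drops to a single bond.

The step drawn here, read from left to right, is a four-electron ring opening of a 2H-oxete.

Start with the reactant, a four-membered ring of one oxygen and three carbons. Walk round it from the oxygen: O4 is joined by single bonds to C6 and C9, C6 is double-bonded to C8, and C8 is single-bonded to C9, which closes the ring. C6 bears the ring oxygen and a pentafluorophenyl group, a benzene ring with fluorine on all five remaining carbons. C8 carries one hydrogen. C9 is the one saturated ring carbon: it carries one hydrogen and a methyl group, and it is a stereocentre as drawn. No bond of the pentafluorophenyl group or of the methyl group changes between the two drawings.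

In the product the four-membered ring is gone, and the molecule is an open-chain ketone. O4 is now a carbonyl oxygen on C6, which bears the pentafluorophenyl group and C8. The new double bond joins C8 to C9 and is drawn trans, with the methyl group on C9 and the carbonyl carbon on C8 on opposite sides. C9 now carries one hydrogen and the methyl group, and it is no stereocentre.

Electronic energies in the gas phase, barriers from the reactant at its lowest located minimum; both levels on geometries from B3LYP-D3(BJ)/def2-SVP.

This step's barrier reads 23.5 kcal/mol at B3LYP-D3(BJ)/def2-SVP and 21.8 kcal/mol at B3LYP-D3(BJ)/def2-TZVP, a move by -1.7 kcal/mol.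

For that change the class's median is -1.8 kcal/mol over 206 steps computed alike; eight of ten lie between -2.4 kcal/mol and -1.3 kcal/mol; this step lies inside that span.

The barrier at B3LYP-D3(BJ)/def2-SVP with the class's median added came within 0.6 kcal/mol of the barrier at B3LYP-D3(BJ)/def2-TZVP in eight of ten or more of these steps: allow for as much on a next step of the class.

On this step itself 23.5 kcal/mol with the median added gives 21.7 kcal/mol, 0.1 kcal/mol from the 21.8 kcal/mol at B3LYP-D3(BJ)/def2-TZVP: within that allowance; taken as it is, the barrier at B3LYP-D3(BJ)/def2-SVP misses that at B3LYP-D3(BJ)/def2-TZVP by 1.7 kcal/mol; this step is one of the 206 steps counted.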